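Student: For this step, `C[CH:4]([CH3:3])[S@:6](C)=[N:8]C(=O)c1ccoc1>>C[CH:4]=[CH2:3].C[S:6][NH:8]C(=O)c1ccoc1`, how high is the barrier, and what does the transition state look like?

Tutor: The forecaster's first thought on seeing these structures was that N8 would act as an internal base and reach back for H3 on C3. S6 would part from C4 in the same motion, and the two events should be coupled through the C3-C4 double bond in the making.

Let us read the drawing slowly, as that first thought came from it. As drawn, from left to right, this step is a syn elimination of a sulfilimine over five centres, the nitrogen taking the beta hydrogen, giving an alkene and a sulfenamide. C4 carries a methyl group as well as C3 and S6. S6 carries a second methyl group, and N8 carries the furanoyl group. H3-C3 and C4-S6 break, H3-N8 forms, S6-N8 drops to a single bond, and C3-C4 rises to a double bond.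

Now follow the forecaster toward a barrier, one effect at a time. The forecaster reasoned that a secondary C4 should stabilize the partial positive charge expected there as C4-S6 loosened. The methyl group on C4 was thought to help the forming alkene as well. The forecaster assumed that the acyl group would make N8 less basic, which should slow the proton transfer and push the barrier up. The forecaster judged this penalty to be moderate because the furanoyl amide should withdraw only modestly. It reasoned that a sulfilimine nitrogen should be a good internal base and that the carbon-sulfur bond should be comparatively weak. The forecaster reasoned its way from these effects to a single figure for the barrier.

The geometry came next in that reasoning. The forecaster pictured a stretched carbon-sulfur bond and a hydrogen caught in transfer between C3 and N8. It guessed a length for each of H3-C3 and C4-S6, and it concluded that the transition state should be central rather than late. The forecaster reasoned that the two breakings should stand at comparable stages with the alkene only partly formed.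

With that on the table, we can turn to the height of the climb. What follows is free energy (low modes after Grimme, 1 M) at ωB97M-V/def2-TZVP on geometries from B3LYP-D3(BJ)/def2-SVP in the gas phase, with each barrier counted from the reactant at its lowest located minimum, wherever nothing else is named. For this step the calculation gives a barrier that comes to 30.4 kcal/mol above the reactant at its lowest located minimum, in free energy (low modes after Grimme, 1 M) at ωB97M-V/def2-TZVP//B3LYP-D3(BJ)/def2-SVP in the gas phase. The blind forecast of 26.0 kcal/mol for the barrier in free energy (low modes after Grimme, 1 M) above the reactant at its lowest located minimum at ωB97M-V/def2-TZVP//B3LYP-D3(BJ)/def2-SVP in the gas phase turned out 4.4 kcal/mol too low. The overall balance of the step is a reaction energy that comes to -9.1 kcal/mol between the separate, relaxed molecules of the two sides, in free energy (low modes after Grimme, 1 M) at ωB97M-V/def2-TZVP//B3LYP-D3(BJ)/def2-SVP in the gas phase.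

Next, take the breaking bonds one at a time and look at their lengths. The hydrogen's bond to carbon starts with H3-C3 at 1.10 Å at the reactant end of the path and reaches H3-C3 at 1.28 Å at the transition state. The forecast of 1.35 Å for H3-C3 turned out 0.07 Å too long, which counts as a hit. The carbon-sulfur bond starts with C4-S6 at 1.85 Å at the reactant end of the path and reaches C4-S6 at 2.44 Å at the transition state. The forecast of 2.35 Å for C4-S6 turned out 0.09 Å too short, which counts as a hit. On the receiving side, the optimised structures have H3-N8 at 1.42 Å and then H3-N8 at 1.02 Å at the product end of the path.

The motion across the saddle point comes with a single imaginary frequency of 837i cm-1. Look at which bonds take part in it: H3-N8 makes up 56% of the stretching of the three forming and breaking bonds in the imaginary mode, H3-C3 makes up 43% of the stretching of the three forming and breaking bonds in the imaginary mode and C4-S6 makes up 1% of the stretching of the three forming and breaking bonds in the imaginary mode.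

How far have the bonds come by then? By bond order is meant the Wiberg bond order in the IAO basis, by charge the IAO charge, at B3LYP-D3(BJ)/def2-SVP. The saddle point has an H3-N8 bond order of 0.36 at the transition state, an H3-C3 bond order of 0.54 and a C4-S6 bond order of 0.42. Compare the two breaking bonds: the bond order of C4-S6 at the transition state, 0.42, is smaller than that of H3-C3, 0.54. Beside them, the computed structure has a C3-C4 bond order of 1.33 at the transition state. Sulfur and nitrogen can be followed by their charges as well. S6 has a charge of 0.86 e on S6 at the reactant end of the path and a charge of 0.51 e on S6 at the transition state. N8 has a charge of -0.70 e on N8 at the reactant end of the path and a charge of -0.55 e on N8 at the transition state.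

Put as progress, H3-N8 stands at 40% of its change in bond order, H3-C3 stands at 43% of its change in bond order and C4-S6 stands at 54% of its change in bond order. For the hydrogen in transit, H3-C3 and H3-N8 are about equally far along at the transition state, and along the path H3-C3 and H3-N8 change together. The path runs in one stage. On average the three forming and breaking bonds stand at 46% of their change in bond order at the transition state. As to the look of the saddle point, the blind forecast that the transition state would be central holds: this is a central transition state.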